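`C[N+:1](=[CH2:2])[CH2-:5].CO[C:8]#[CH:3]>>CO[C:8]1=[CH:3][CH2:2][N:1](C)[CH2:5]1`

`C[N+:1](=[CH2:2])[CH2-:5].Fc1ccc([C:8]#[CH:3])cc1>>C[N:1]1[CH2:2][CH:3]=[C:8](c2ccc(F)cc2)[CH2:5]1`

The two reactions shown share their class: either one, taken from left to right as drawn, is a 1,3-dipolar cycloaddition of an azomethine ylide to an alkyne.

The one change between the two reactions: the methoxy member has a methoxy group where the 4-fluorophenyl member has a 4-fluorophenyl group. Left-hand side, both members: the azomethine ylide, with N1 carrying a methyl group, a double bond to C2 and a single bond to C5; N1 has the formal plus charge, C5 the formal minus charge. Beside it stands the alkyne, a triple bond C3-C8 with one hydrogen on C3. Right-hand side, both members: one neutral five-membered ring, running N1, C2, C3, C8, C5 and back to N1. New bonds: C2-C3 and C5-C8 form. C2-N1 drops to a single bond. C3-C8, triple on the left, is double on the right. The two formal charges are gone. The varied group sits directly on C8 on both sides, an atom whose bonds change. In the methoxy member an oxygen is bonded to C8, and the methyl sits on that oxygen. In the 4-fluorophenyl member a ring carbon is bonded to C8, and the fluorine stands further off, on the ring position opposite that carbon.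

Neither the kind of energy nor the medium changes: each number is an electronic reaction energy in the gas phase; the four numbers rest on the structures optimised at B3LYP-D3(BJ)/def2-SVP; lower means more negative or less positive, and a lower member is named only where the two differ by more than 1.0 kcal/mol; right-hand side less left-hand side, taken between the separate, relaxed molecules of the two sides: that is either member's reaction energy.

At B3LYP-D3(BJ)/def2-SVP the reaction energy of the methoxy member is -95.9 kcal/mol and that of the 4-fluorophenyl member -86.1 kcal/mol, so that the methoxy member lies 9.8 kcal/mol lower.

At ωB97M-V/def2-TZVP the methoxy member shows a reaction energy of -97.9 kcal/mol, the 4-fluorophenyl member one of -87.3 kcal/mol: a difference of 10.6 kcal/mol, and the methoxy member lies lower.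

The 4-fluorophenyl member's reaction energy less the methoxy member's equals the energy of an exchange on paper, in which the 4-fluorophenyl member's reaction runs forwards and the methoxy member's backwards.

The shifts from B3LYP-D3(BJ)/def2-SVP to ωB97M-V/def2-TZVP are -2.0 kcal/mol (the methoxy member) and -1.2 kcal/mol (the 4-fluorophenyl member); the difference was +9.8 kcal/mol and becomes +10.6 kcal/mol: a change of 0.8 kcal/mol.

From 374 reactions of this class 545 pairs were formed and counted: a pair's difference changes by a median of 0.8 kcal/mol, against 3.6 kcal/mol for a reaction energy alone, both as sizes; in eight pairs out of ten the change is 1.9 kcal/mol or less; ranking is possible at B3LYP-D3(BJ)/def2-SVP for 468 pairs: at ωB97M-V/def2-TZVP the ranking comes out the same in 447, opposite in none, too close to call in 21; this pair is part of that count.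

In the case of one more pair from this class, take the difference at ωB97M-V/def2-TZVP to be its value at B3LYP-D3(BJ)/def2-SVP: within 1.9 kcal/mol of that value eight times out of ten; of the 468 ranked pairs the ranking survives in 447; one reaction energy alone shifts by 3.6 kcal/mol in the median, at least double the 0.8 kcal/mol of a difference; what is measured is the change of level, not the error of either level.

This pair's own difference changes by 0.8 kcal/mol between the two settings, within the rule's 1.9 kcal/mol; the ranking is the same both times: the methoxy member lies lower at B3LYP-D3(BJ)/def2-SVP and at ωB97M-V/def2-TZVP.

How often such an estimate holds was counted on some computed cases of the class; for further cases it may hold less often.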